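Exam question: for the reaction `C1CC1[C:9]#[CH:4].C[S:6][OH:5]>>C[S@@:6]([C:9](C1CC1)=[CH2:4])=[O:5]`, which bonds change, how high is the barrier, and how do the bonds share the path?

Answer: C4-H5 and C9-S6 have to be made, and O5-H5 has to be broken. Two bonds form and one breaks. C4 and C9 are the two carbons of the triple bond of `[CH:4]#[C:9]C1CC1`: C4 is the terminal carbon and carries a hydrogen, and C9 carries the cyclopropyl group. In `C[S:6][OH:5]`, S6 carries a methyl group and O5, and O5 carries H5. On the right of the arrow, in `[CH2:4]=[C:9](C1CC1)[S@:6](C)=[O:5]`, the former H5 sits on C4, S6 sits on C9, and O5 stays on S6. C9 therefore holds both the cyclopropyl group and the sulfur atom, and C4 becomes a methylene end. C4-C9 is drawn triple on the left and double on the right. S6 is drawn with a single bond to O5 on the left and a double bond on the right.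

As drawn, from left to right, this step is a syn addition of a sulfenic acid to an alkyne over five centres, giving the vinyl sulfoxide.

Two matters remain for the calculation to settle: where the transition state lies, and whether the bonds change together or one after the other. For all that comes, energies are given in electronic energy at B3LYP-D3(BJ)/def2-SVP in the gas phase and a barrier is counted from the complex of the two partners, unless something else is named. Likewise, by bond order is meant the Wiberg bond order in the IAO basis, by charge the IAO charge. The path has a single stage.

H5 belongs to O5 and has to reach C4, and S6 has to reach C9. These are the atoms to look at along the path. The point at 1% of the stretch of the path in which the bonds change has an electronic energy at B3LYP-D3(BJ)/def2-SVP in the gas phase of 5.5 kcal/mol above the complex of the two partners, with 1.89 Å for C4-H5 (bond order 0.07), 2.83 Å for C9-S6 (0.06), 0.99 Å for O5-H5 (0.79).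

Where does the transition state lie? The transition state comes at 50% of the stretch of the path in which the bonds change. In the calculation, the climb to it comes to a 15.3 kcal/mol barrier at B3LYP-D3(BJ)/def2-SVP in the gas phase, in electronic energy, above the complex of the two partners. The same climb comes out as an 18.9 kcal/mol barrier at ωB97M-V/def2-TZVP//B3LYP-D3(BJ)/def2-SVP in the gas phase, in electronic energy, above the complex of the two partners.

How far have the bonds changed at the transition state? The three forming and breaking bonds have made 40% of their change in bond order at the transition state, on average: by that measure (under 40% early, over 60% late) it is central; where it lies on the way, in per cent of the stretch, is another measure.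

Which of O5-H5 and C4-H5 has come further at the transition state? O5-H5 and C4-H5 are about equally far along at the transition state.

Do these two bonds change together or one after the other? Along the path O5-H5 and C4-H5 change together.

And where on the stretch does C9-S6, the other new bond, stand? C9-S6 reaches half of its change at 53% of the stretch of the path in which the bonds change, and O5-H5 reaches half of its change at 53% of that stretch.

Beyond the transition state, the atoms to look at are again H5, C4 and S6. The point at 96% of the stretch of the path in which the bonds change has an electronic energy at B3LYP-D3(BJ)/def2-SVP in the gas phase of 10.4 kcal/mol below the complex of the two partners, with 1.10 Å for C4-H5 (bond order 0.89), 2.02 Å for C9-S6 (0.74), 1.96 Å for O5-H5 (0.05).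

From the point at 96% of that stretch the energy has 7.3 kcal/mol yet to fall to the minimum at the product end of the path. The step as a whole comes out with a -17.7 kcal/mol reaction energy at B3LYP-D3(BJ)/def2-SVP in the gas phase, in electronic energy, between the minima at the two ends of the path. The def2-SVP basis is too small for the bonds of oxidised sulfur. B3LYP-D3(BJ)/def2-SVP puts this step's reaction energy too high: on the same geometries ωB97M-V/def2-TZVP gives -24.8 kcal/mol.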